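Which bonds change in the step `C[C:8](=[CH2:6])/[CH:9]=[CH:7]/C.O=[N+]([O-])[CH:2]=[CH2:5]>>C[C:8]1=[CH:9][C@H:7](C)[C@H:2]([N+](=O)[O-])[CH2:5][CH2:6]1`, and what barrier does the calculation give for it?

As drawn, C7 carries a methyl group and a hydrogen, and its neighbour C9 carries a hydrogen. C6 is a methylene end, and its neighbour C8 carries a methyl group. C2 carries the nitro group and a hydrogen, and C5 is a methylene end. As drawn, from left to right, this step is a Diels-Alder reaction.

The molecule `[CH2:6]=[C:8](C)/[CH:9]=[CH:7]/C` is the diene: its two double bonds, one between C6 and C8 and one between C9 and C7, are joined through the single bond C8-C9, and the methyl group on C7 is drawn trans to C8 across its double bond. The other partner, `[CH2:5]=[CH:2][N+](=O)[O-]`, is nitroethene, whose double bond joins C2 and C5; the nitrogen of its nitro group bears a formal positive charge and one oxygen a formal negative charge.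

Two bonds form. The new bond C6-C5 joins the two methylene ends, and the new bond C7-C2 joins the methyl-bearing end of the diene to the nitro-bearing carbon. C8-C9 rises to a double bond. C6-C8, C9-C7 and C5-C2 each drop to a single bond. In the transition state the reacting atoms form a ring of six atoms, and its shape is endo.

The product `C[C:8]1=[CH:9][C@H:7](C)[C@H:2]([N+](=O)[O-])[CH2:5][CH2:6]1` is a cyclohexene, a ring of six carbons whose one double bond carries the methyl group on C8 and a hydrogen on C9. C7 bears its methyl group and a hydrogen, C2 bears the nitro group and a hydrogen, and both are drawn as stereocentres. C5 and C6 are now ring methylene groups.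

Gas phase, electronic energies, barriers from the separated molecules; the geometries come from B3LYP-D3(BJ)/def2-SVP. The barrier of this step: 4.0 kcal/mol at B3LYP-D3(BJ)/def2-SVP; 12.7 kcal/mol at ωB97M-V/def2-TZVP; the move, +8.7 kcal/mol. The class's own record, 3,831 steps computed alike: a median move of +6.7 kcal/mol, eight of ten from +4.2 kcal/mol to +8.0 kcal/mol: this step lies over the upper end of that span. In eight of ten or more of these steps the class's median, added to the barrier at B3LYP-D3(BJ)/def2-SVP, gave the barrier at ωB97M-V/def2-TZVP to within 2.5 kcal/mol: on a next step of the class computed alike allow for that much. For this step the sum is 10.7 kcal/mol and the barrier at ωB97M-V/def2-TZVP 12.7 kcal/mol: 2.0 kcal/mol apart, within the allowance.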